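Start with the drawing: `C/[CH:9]=[CH:7]/[CH:6]=[CH2:5].COC[CH:8]=[S:2]>>COC[C@@H:8]1[C@@H:9](C)[CH:7]=[CH:6][CH2:5][S:2]1`. The diene `C/[CH:9]=[CH:7]/[CH:6]=[CH2:5]` carries a methyl group on C9, one of its two ends, while its other end, C5, is a bare methylene. The molecule that meets it, `COC[CH:8]=[S:2]`, has a carbon-sulfur double bond, C8-S2, and a methoxymethyl group on C8. The second reaction keeps the same diene and changes that one group: in `c1coc([CH:8]=[S:2])n1` an oxazol-2-yl ring stands on C8 in place of the methoxymethyl group.

The change therefore sits directly on a reacting atom, in a spot anyone can point to. Two bonds form, C9-C8 and C5-S2, and a six-membered ring closes with sulfur in it. C8-S2 drops to a single bond, C9-C7 and C6-C5 drop to single bonds, and C7-C6 rises to a double bond. In the product, the methyl group and the varied group stand on neighbouring ring carbons, C9 and C8.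

Three things are open. How high is the barrier with each group? How far has each new bond come at the transition state? How evenly do the two bonds share the work?

Unless the sentence names something else, read every energy as electronic energy at ωB97M-V/def2-TZVP on geometries from B3LYP-D3(BJ)/def2-SVP in the gas phase and every barrier as measured from the separated molecules. The members are compared by their exo transition states, and the endo ones are left out. In the calculation, from the oxazol-2-yl member to the methoxymethyl member the barrier in electronic energy above the separated molecules at ωB97M-V/def2-TZVP//B3LYP-D3(BJ)/def2-SVP in the gas phase goes up by 5.3 kcal/mol, from 5.4 kcal/mol to 10.7 kcal/mol.

Now the two transition states. By bond order is meant the Wiberg bond order in the IAO basis, at B3LYP-D3(BJ)/def2-SVP.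

How far has C9-C8, the new bond on the carbon that carries the changed group, come in each member? The share of its change in bond order that C9-C8 has made at the transition state of the oxazol-2-yl member, 21%, is smaller than that at the transition state of the methoxymethyl member, 32%. And C5-S2, the new bond at sulfur? The share of its change in bond order that C5-S2 has made at the transition state of the methoxymethyl member, 40%, is smaller than that at the transition state of the oxazol-2-yl member, 49%. Inside the oxazol-2-yl member, the two bonds stand like this: C5-S2 is further along than C9-C8 at the transition state of the oxazol-2-yl member.

How evenly do the two bonds change? The synchronicity at the transition state of the methoxymethyl member, 0.89, is larger than that at the transition state of the oxazol-2-yl member, 0.61. Taking the pair of new bonds as one figure, the mean share of their change in bond order that the two forming bonds have made at the transition state of the oxazol-2-yl member, 35%, and that at the transition state of the methoxymethyl member, 36%, are about the same. As for the position of the saddle point on the path, the transition state is early in both members.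

The step ends at the closed ring, and for that end point the computed comparison is this: the reaction energy in electronic energy between the separate, relaxed molecules of the two sides at ωB97M-V/def2-TZVP//B3LYP-D3(BJ)/def2-SVP in the gas phase for the methoxymethyl member, -44.4 kcal/mol, is lower than that for the oxazol-2-yl member, -42.0 kcal/mol. Each member also has a second barrier figure: the barrier in electronic energy above the separated molecules at B3LYP-D3(BJ)/def2-SVP in the gas phase for the methoxymethyl member, 3.7 kcal/mol, is higher than that for the oxazol-2-yl member, -0.3 kcal/mol.

How does the progress of C9-C8 stand beside the barrier in this pair?

In this pair the lower barrier in electronic energy above the separated molecules at ωB97M-V/def2-TZVP//B3LYP-D3(BJ)/def2-SVP in the gas phase goes with the smaller share of its change in bond order that C9-C8 has made at the transition state.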